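Look at what the drawing of the azide `Clc1ccccc1[N:6]=[N+:5]=[N-:9]` puts on its reacting atoms. N6 bears the chlorophenyl ring, with the chlorine on the ring carbon next to the one bonded to N6. N5 stands in the middle of the chain, and N9 stands at its end with no group on it. In the alkyne `c1cc([C:3]#[CH:8])co1` the furan ring sits on C3, and C8 carries a hydrogen.

What has to be settled at the outset is which atoms can join. Each reactant offers two ends, and there are two ways to pair them. In `Clc1ccccc1[N:6]=[N+:5]=[N-:9].c1cc([C:3]#[CH:8])co1>>Clc1ccccc1-[n:6]1[n:5][n:9][cH:8][c:3]1-c1ccoc1`, N6-C3 forms and N9-C8 forms; this is the substituted carbon at substituted nitrogen path, with the furan-bearing carbon joined to the nitrogen that holds the chlorophenyl ring. In `Clc1ccccc1[N:6]=[N+:5]=[N-:9].c1cc([C:3]#[CH:8])co1>>Clc1ccccc1-[n:6]1[n:5][n:9][c:3](-c2ccoc2)[cH:8]1`, N6-C8 forms and N9-C3 forms; this is the substituted carbon at terminal nitrogen path. Both products, `Clc1ccccc1-n1nncc1-c1ccoc1` and `Clc1ccccc1-n1cc(-c2ccoc2)nn1`, hold a five-membered ring with three nitrogens and two carbons in it. The drawing alone gives neither barrier.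

Could anything be foreseen from the structures? The forecaster mistook N9 for the nucleophilic end of the azide and N6 for the electrophilic end; in an azide the substituted nitrogen is the nucleophilic end and the terminal nitrogen the electrophilic one. The forecaster reasoned that the furan ring would place the larger occupied-orbital coefficient on C3 and the larger vacant-orbital coefficient on C8; the first of these is probably mistaken, as the ring should put the larger occupied-orbital coefficient on the far carbon, C8. The forecaster argued that the best orbital match would therefore pair N9 with C3 and N6 with C8, but this runs the matching rule backwards: a nucleophilic end pairs with the larger vacant-orbital coefficient, so the forecaster's own premises point to the other pairing. With the other pairing the furan ring should sit next to the chlorophenyl group in the forming ring, and the forecaster thought that the chlorine would force the aryl ring to twist. The forecaster expected that the substituted carbon at terminal nitrogen path would have the lower barrier.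

The setting, unless another is named: electronic energy, ωB97M-V/def2-TZVP//B3LYP-D3(BJ)/def2-SVP, the gas phase, with a barrier measured from the separated molecules. The blind forecast that the substituted carbon at terminal nitrogen path would have the lower barrier does not hold: the barrier in electronic energy above the separated molecules at ωB97M-V/def2-TZVP//B3LYP-D3(BJ)/def2-SVP in the gas phase on the substituted carbon at terminal nitrogen path, 18.0 kcal/mol, and that on the substituted carbon at substituted nitrogen path, 17.2 kcal/mol, are about the same.

Two barriers alone say nothing about the shape of the saddle points, and that is the next thing to ask about. What do the forming bonds look like at each one? For the progress figures, the bond orders are of Wiberg's kind, in the IAO basis, at B3LYP-D3(BJ)/def2-SVP. One saddle point has N6-C3 at 2.31 Å and N9-C8 at 2.05 Å at the transition state of the substituted carbon at substituted nitrogen path. Are those two distances alike? N6-C3 at the transition state of the substituted carbon at substituted nitrogen path, 2.31 Å, is longer than N9-C8, 2.05 Å. How much of each bond is there at that geometry? N6-C3 has covered 17% of the way to its product bond order at the transition state of the substituted carbon at substituted nitrogen path, and N9-C8 has covered 27% of the way to its product bond order.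

The rival saddle point has N6-C8 at 2.17 Å and N9-C3 at 2.19 Å at the transition state of the substituted carbon at terminal nitrogen path. Are these two alike? N6-C8 at the transition state of the substituted carbon at terminal nitrogen path, 2.17 Å, and N9-C3, 2.19 Å, are about the same. The bond orders can be checked against those distances: N6-C8 has covered 22% of the way to its product bond order at the transition state of the substituted carbon at terminal nitrogen path, and N9-C3 has covered 23% of the way to its product bond order. At the transition state of the substituted carbon at terminal nitrogen path, N9-C3 and N6-C8 are about equally far along. Where do the two saddle points stand along their paths? The transition state is early in both paths.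

Now the energies again, and the sceptic's question: how wide is the gap? The barrier in electronic energy above the separated molecules at ωB97M-V/def2-TZVP//B3LYP-D3(BJ)/def2-SVP in the gas phase of the substituted carbon at substituted nitrogen path and that of the substituted carbon at terminal nitrogen path lie 0.8 kcal/mol apart, which counts as about the same. Can one path be named on that gap? The substituted carbon at substituted nitrogen path and the substituted carbon at terminal nitrogen path lie too close to name a winner. What of the overall reaction energies? The reaction energy in electronic energy between the separate, relaxed molecules of the two sides at ωB97M-V/def2-TZVP//B3LYP-D3(BJ)/def2-SVP in the gas phase on the substituted carbon at terminal nitrogen path, -73.5 kcal/mol, and that on the substituted carbon at substituted nitrogen path, -73.5 kcal/mol, are about the same. And what do the energies at the level of the geometries give? The barrier in electronic energy above the separated molecules at B3LYP-D3(BJ)/def2-SVP in the gas phase on the substituted carbon at substituted nitrogen path, 11.5 kcal/mol, is lower than that on the substituted carbon at terminal nitrogen path, 13.0 kcal/mol.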